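`CN(C)C(=O)[C:3]1=[C:10](C)[C:4](=[O:8])[C:1](=[O:6])[O:9]1`

Notes to self, reading the groups off the drawing: the dimethylamide group hangs on C3, a methyl group sits on C10, and C1 and C4 are both carbonyl carbons, carrying O6 and O8. The step as drawn: `CN(C)C(=O)[C:3]1=[C:10](C)[C:4](=[O:8])[C:1](=[O:6])[O:9]1>>CN(C)C(=O)[C:3]([C:10](C)=[C:4]=[O:8])=[O:9].[C-:1]#[O+:6]`. The step drawn here, read from left to right, is a loss of carbon monoxide from a furan-2,3-dione to an alpha-oxoketene.

The reactant, plain, is `CC1=C(C(=O)N(C)C)OC(=O)C1=O`: a five-membered ring with one oxygen in it. The products are the open chain `C[C:10](=[C:4]=[O:8])[C:3](=[O:9])C(=O)N(C)C` and carbon monoxide, `[C-:1]#[O+:6]`. Two bonds break, O9-C1 and C1-C4, and with them the ring is gone. C1 leaves with O6 as carbon monoxide, drawn with a formal minus charge on C1 and a formal plus charge on O6. C1-O6 rises from a double to a triple bond. O9 was the ring oxygen; now it is a carbonyl oxygen, as O9-C3 rises to a double bond. C10-C3, the ring's carbon-carbon double bond, drops to a single bond. C4-C10 rises to a double bond, and C4 ends as the middle carbon of the ketene unit. Worth noting for later: every atom pair bonded on the product side is already bonded in the reactant, so the drawing has no bond between a fresh pair of atoms.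

Geometries, harmonic frequencies and energies are all computed at B3LYP-D3(BJ)/def2-SVP in the gas phase; the class is one in which one molecule becomes two; for both reaction energies the reactant side's energy is taken off the product side's: a difference between the separate, relaxed molecules of the two sides. For this step the calculation gives a reaction energy of 22.5 kcal/mol in electronic energy and of 18.7 kcal/mol with zero-point energy: its correction is -3.8 kcal/mol. Every vibration keeps some energy even at absolute zero, its zero-point energy; one molecule ends as two, so some vibrations have turned into free motion, and the product side holds less zero-point energy. Leaving the class aside and counting all 8,144 computed steps in which one molecule becomes two, none larger than 24 non-hydrogen atoms, -3.8 kcal/mol is the median correction, and from -5.0 kcal/mol to -2.4 kcal/mol lie four in five; so a step of no known class is estimated by its electronic reaction energy less 3.8 kcal/mol, with 1.4 kcal/mol as the margin. Counting this class alone, 350 steps give a median correction of -4.3 kcal/mol, four in five between -4.5 kcal/mol and -3.9 kcal/mol; the step told here stands over that range. On a further step of the class the estimate of the reaction energy with zero-point energy is its electronic reaction energy less 4.3 kcal/mol, give or take 0.4 kcal/mol, that range's farthest reach from its median; such a margin covers the correction alone and says nothing of how accurate either reaction energy is. On this step the rule by the count of molecules gives 18.7 kcal/mol, which is the computed value to the tenth. By the class's rule the estimate is 22.5 kcal/mol less 4.3 kcal/mol, or 18.2 kcal/mol: a gap of 0.5 kcal/mol to the computed 18.7 kcal/mol, outside that rule's margin of 0.4 kcal/mol; on this step the rule by the count of molecules is the closer of the two. B3LYP-D3(BJ)/def2-SVP puts this step's electronic reaction energy too high: on the same geometries ωB97M-V/def2-TZVP gives +14.9 kcal/mol.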